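`COC(=O)[c:7]1c(=O)o[cH:3][cH:1][cH:6]1.C[C:5](C(F)(F)F)=[CH2:4]`

C7 of the ring carries the ester group and stands next to the ring carbonyl carbon, while C3 carries a hydrogen and is bonded to the ring oxygen. On the alkene, C5 carries a methyl group and the trifluoromethyl group, and C4 is a methylene end. The reaction as drawn is `COC(=O)[c:7]1c(=O)o[cH:3][cH:1][cH:6]1.C[C:5](C(F)(F)F)=[CH2:4]>>COC(=O)[C@:7]12C(=O)O[C@H:3]([CH:1]=[CH:6]1)[C@@:5](C)(C(F)(F)F)[CH2:4]2`. As drawn, from left to right, this step is a Diels-Alder reaction of a 2-pyrone with an alkene. The new bonds are C7-C4 and C3-C5; C4-C5, C7-C6 and C1-C3 drop to single bonds and C6-C1 rises to a double bond.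

When I plan a reaction, I ask of a computed result how high the barrier is. One saddle point can carry several correct numbers. Which kind of energy stands behind the number? How far does it move from one kind to the next? From which starting point is it counted?

The convention comes before any number: barriers are counted from the separated molecules; unless something else is named they are given in electronic energy, in the gas phase, at ωB97M-V/def2-TZVP//B3LYP-D3(BJ)/def2-SVP. The calculation puts this step at a 21.3 kcal/mol barrier in electronic energy above the separated molecules at ωB97M-V/def2-TZVP//B3LYP-D3(BJ)/def2-SVP in the gas phase. The next kind of energy brings a 22.6 kcal/mol barrier in electronic energy with zero-point energy above the separated molecules at ωB97M-V/def2-TZVP//B3LYP-D3(BJ)/def2-SVP in the gas phase. Enthalpy is the following stop, with a 21.9 kcal/mol barrier in enthalpy above the separated molecules at ωB97M-V/def2-TZVP//B3LYP-D3(BJ)/def2-SVP in the gas phase. Free energy comes next, the harmonic version first, and the step shows a 37.1 kcal/mol barrier in free energy (harmonic, 1 atm) above the separated molecules at ωB97M-V/def2-TZVP//B3LYP-D3(BJ)/def2-SVP in the gas phase.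

The treatment of low modes after Grimme places each vibration's entropy between that of a harmonic oscillator and that of a free rotor, closer to the rotor the softer the vibration, while zero-point energy and enthalpy stay harmonic. With that treatment the step shows a 37.5 kcal/mol barrier in free energy (low modes after Grimme, 1 atm) above the separated molecules at ωB97M-V/def2-TZVP//B3LYP-D3(BJ)/def2-SVP in the gas phase. The last variation is the standard state, where the same treatment gives a 35.6 kcal/mol barrier in free energy (low modes after Grimme, 1 M) above the separated molecules at ωB97M-V/def2-TZVP//B3LYP-D3(BJ)/def2-SVP in the gas phase. The harmonic treatment at that standard state gives a 35.2 kcal/mol barrier in free energy (harmonic, 1 M) above the separated molecules at ωB97M-V/def2-TZVP//B3LYP-D3(BJ)/def2-SVP in the gas phase.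

All of these count from the separated molecules. The two partners can also meet in a complex, and that complex is a second zero. Counted from there, the saddle point shows a 28.9 kcal/mol barrier in electronic energy above the complex of the two partners at ωB97M-V/def2-TZVP//B3LYP-D3(BJ)/def2-SVP in the gas phase. In free energy with the low modes after Grimme, the same zero gives a 30.8 kcal/mol barrier in free energy (low modes after Grimme, 1 atm) above the complex of the two partners at ωB97M-V/def2-TZVP//B3LYP-D3(BJ)/def2-SVP in the gas phase. As for the gap between the two zeros, counted from the complex of the two partners the barrier in electronic energy at B3LYP-D3(BJ)/def2-SVP in the gas phase is 10.6 kcal/mol higher than counted from the separated molecules. Keep basis-set superposition in mind: with a double-zeta basis, partners that sit close use each other's basis functions, so the complex and the saddle point both come out a few kcal/mol too low relative to the separated molecules.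

Last comes where the step leads. The step has a -22.5 kcal/mol reaction energy in electronic energy between the minima at the two ends of the path at ωB97M-V/def2-TZVP//B3LYP-D3(BJ)/def2-SVP in the gas phase. It also shows a -14.4 kcal/mol reaction energy in electronic energy between the minima at the two ends of the path at B3LYP-D3(BJ)/def2-SVP in the gas phase.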